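`CS[C:4](=[S:3])[O:8][c:9]1ccccc1-c1ccc(Br)cc1>>CS[C:4]([S:3][c:9]1ccccc1-c1ccc(Br)cc1)=[O:8]`

`CS[C:4](=[S:3])[O:8][c:9]1ccccc1COC(C)=O>>CS[C:4]([S:3][c:9]1ccccc1COC(C)=O)=[O:8]`

The two reactions shown share their class: either one, taken from left to right as drawn, is a 1,3 shift of an aryl group from oxygen to sulfur in O-aryl thiono compounds.

The single change between the two structures is one substituent on the benzene ring that carries C9: the 4-bromophenyl member has a 4-bromophenyl group there, and the acetoxymethyl member has an acetoxymethyl group. On the left-hand side of each reaction stands the O-aryl thiono compound: C4 is double-bonded to S3 and single-bonded to O8, and O8 links C4 to the ring at C9. On the right-hand side stands its isomer: C4 is double-bonded to O8 and single-bonded to S3, and S3 links C4 to the ring at C9. In both members the new bond is C9-S3 and the bond that is gone is C9-O8; O8-C4 rises to a double bond and C4-S3 drops to a single bond. The changed group sits on the ring carbon ortho to C9, next to an atom whose bonds change. On the left-hand side its neighbour C9 bears O8, and on the right-hand side the same neighbour bears S3. The group is bonded directly to none of the four atoms C9, S3, O8 and C4. The 4-bromophenyl group is attached through a carbon of a second benzene ring, with its bromine para to that link; the acetoxymethyl group is attached through its methylene carbon, which carries the oxygen of the acetyl ester.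

At neither level is a structure relaxed again: reactants and products stand as optimised at B3LYP-D3(BJ)/def2-SVP; two reaction energies within 1.0 kcal/mol of each other are too close to call; otherwise the more negative one is named as the lower; either member's reaction energy is a difference between the reactant and the product, each at its lowest located minimum: right-hand side less left-hand side; neither the kind of energy nor the medium changes: each number is an electronic reaction energy in the gas phase.

At B3LYP-D3(BJ)/def2-SVP, -12.8 kcal/mol is computed as the reaction energy of the 4-bromophenyl member, -11.6 kcal/mol as that of the acetoxymethyl member: a difference of 1.2 kcal/mol, and the 4-bromophenyl member lies lower.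

At B3LYP-D3(BJ)/def2-TZVP the 4-bromophenyl member shows a reaction energy of -14.8 kcal/mol, the acetoxymethyl member one of -14.0 kcal/mol; the two differ by 0.8 kcal/mol: too close to call.

Subtracting the 4-bromophenyl member's reaction energy from the acetoxymethyl member's gives the energy of a formal exchange: the acetoxymethyl member's reaction forwards, the 4-bromophenyl member's backwards.

The shifts from B3LYP-D3(BJ)/def2-SVP to B3LYP-D3(BJ)/def2-TZVP are -2.0 kcal/mol (the 4-bromophenyl member) and -2.4 kcal/mol (the acetoxymethyl member); with its sign, the difference is +1.2 kcal/mol before and +0.8 kcal/mol after the change, 0.4 kcal/mol apart.

For this class the count runs over 160 pairs, which draw on 145 reactions: one reaction energy shifts by 2.4 kcal/mol and a pair's difference by 0.1 kcal/mol (median sizes); in eight pairs out of ten the difference changes by 0.4 kcal/mol at most; for the 60 pairs that can be ranked at B3LYP-D3(BJ)/def2-SVP, the ranking at B3LYP-D3(BJ)/def2-TZVP is the same in 51, reversed in none and too close to call in 9; this pair was itself counted for the class.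

On a further pair from this class, the difference at B3LYP-D3(BJ)/def2-TZVP can be put equal to the one at B3LYP-D3(BJ)/def2-SVP, a rule that is off by 0.4 kcal/mol or less eight times out of ten; in 51 of the 60 ranked pairs the lower member stays the same; for a single reaction energy the median shift is 2.4 kcal/mol: at least twice a difference's 0.1 kcal/mol; whether either level is right in itself, these counts do not say.

For this pair the rule is off by 0.4 kcal/mol, a miss within the 0.4 kcal/mol that covers eight pairs in ten; at B3LYP-D3(BJ)/def2-SVP the lower reaction energy belongs to the 4-bromophenyl member; at B3LYP-D3(BJ)/def2-TZVP the call is too close.

How often such an estimate holds was counted on some computed cases of the class; for further cases it may hold less often.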